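The question is which bonds change in the step `CC(C)(C)[CH:7]=[N+:2]=[N-:3].FC(F)(F)[C:1]#[CH:5]>>CC(C)(C)[C@@H:7]1[N:2]=[N:3][C:1](C(F)(F)F)=[CH:5]1`, and how high its barrier is.

Two bonds have to be made, C7-C5 and N3-C1, and no pair of bonded atoms has to come apart; C7-N2 drops to a single bond, and C5-C1 drops to a double bond. The diazo compound `CC(C)(C)[CH:7]=[N+:2]=[N-:3]` supplies three atoms in a row: C7, which bears the tert-butyl group and one hydrogen, then N2, then the terminal N3. As drawn, N2 carries a formal plus charge and N3 a formal minus charge. The alkyne `[CH:5]#[C:1]C(F)(F)F` supplies two atoms: C5, the terminal carbon with its hydrogen, and C1, which bears the trifluoromethyl group.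

Pairing the ends gives the connectivity of the product: C7 joins C5, and N3 joins C1. Read around the ring of `CC(C)(C)[C@H:7]1[CH:5]=[C:1](C(F)(F)F)[N:3]=[N:2]1`, the atoms run C7, N2, N3, C1, C5 and back to C7, a ring of five atoms. No hydrogen moves: C7 and C5 each keep theirs, the tert-butyl group stays on C7, and the trifluoromethyl group stays on C1. In the product, C7 has four single bonds, to N2, to C5, to the tert-butyl group and to its hydrogen, and it is a stereocentre. The formal charges of the diazo group are absent from the product, and N2-N3 is drawn as a double bond on both sides of the arrow. At the saddle point the reacting atoms form a ring of five atoms, with C7-C5 and N3-C1 forming in the same step. The height of that saddle point is the part of the question still open.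

Energies are electronic, at B3LYP-D3(BJ)/def2-SVP; the barrier is counted from the complex of the two partners; each number in a solvent rests on single points at the gas-phase geometries and is set against the gas phase; 0.5 kcal/mol or less counts as about the same. For this step the calculation gives a barrier of 10.3 kcal/mol in the gas phase. The conductor-like model lowers the barrier by 0.8 kcal/mol in acetonitrile and lowers it by 0.4 kcal/mol in toluene: the second counts as about the same as in the gas phase. SMD lowers the barrier by 0.9 kcal/mol in acetonitrile and lowers it by 0.4 kcal/mol in toluene: the second counts as about the same as in the gas phase. Which of the two continuum models is used, the conductor-like one or SMD, moves the barrier by no more than 0.5 kcal/mol for either solvent. Charges are IAO charges. The labelled atoms are C7, N2 and N3 of the diazo compound and C1 and C5 of the alkyne, and at them C7-C5 and N3-C1 form, C7-N2 drops to a single bond, C5-C1 drops to a double bond, and N2-N3 is drawn double on both sides. Signs aside, the labelled atoms bear 0.14 e less charge at the transition state than at the reactant end of the path. Take 100 steps computed alike whose labelled atoms bear over 0.10 e less charge, signs aside, at the transition state: acetonitrile in the conductor-like model lowers the barrier in 31 of them, leaves it about the same in 36 and raises it in 33; this step is among the 31 with the lower barrier; in SMD acetonitrile lowers this step's barrier.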